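In `C[c:2]1[n:7][n:1][cH:3][n:9][n:8]1.C1CC([CH:10]=[CH2:5])C1>>C[C@@:2]12[N:7]=[N:1][C@@H:3]([N:9]=[N:8]1)[C@H:10](C1CCC1)[CH2:5]2` the bonds to be made are C2-C5 and C3-C10, and no bond between the labelled atoms has to be broken outright. As drawn, from left to right, this step is a Diels-Alder reaction of an azine with an alkene. The azine is `C[c:2]1[n:7][n:1][cH:3][n:9][n:8]1`, a tetrazine: a six-membered ring of two carbon atoms and four nitrogen atoms. C2 and C3 stand opposite each other across this ring, and the nitrogen atoms lie in two adjacent pairs, N7 with N1 and N8 with N9. C2 bears a methyl group and is bonded to N7 and N8. C3 bears a hydrogen atom and is bonded to N1 and N9. The alkene is `[CH2:5]=[CH:10]C1CCC1`, a cyclobutane ring that carries a vinyl group. C10 is the inner alkene carbon and bears a hydrogen atom and the cyclobutane ring. C5 is the methylene end and bears two hydrogen atoms. As drawn, the methyl-bearing C2 is joined to the methylene end C5, and the hydrogen-bearing C3 is joined to C10, the carbon with the cyclobutane ring. In the alkene, C5-C10 drops to a single bond. In the azine ring, C2-N7, C2-N8, N1-C3 and N9-C3 each drop to a single bond, while N7-N1 and N8-N9 each rise to a double bond. The product is `C[C@:2]12[CH2:5][C@@H:10](C3CCC3)[C@H:3]([N:9]=[N:8]1)[N:1]=[N:7]2`, a bicyclic cage in which three bridges of two atoms each link C2 and C3. Two of these bridges are nitrogen pairs and the third is C5-C10. C2 now bears the methyl group, N7, N8 and C5; C3 bears its hydrogen atom, N1, N9 and C10. The geometries come from B3LYP-D3(BJ)/def2-SVP; the barriers, electronic energies in the gas phase, count from the separated molecules. At B3LYP-D3(BJ)/def2-SVP this step's barrier is 7.6 kcal/mol, at B3LYP-D3(BJ)/def2-TZVP 11.2 kcal/mol: a move by +3.6 kcal/mol. Among the 221 steps of its class computed alike the median move is +4.3 kcal/mol; between +3.6 kcal/mol and +5.5 kcal/mol lie eight of ten: this step lies at the lower edge of that span. The barrier at B3LYP-D3(BJ)/def2-SVP with the class's median added came within 1.2 kcal/mol of the barrier at B3LYP-D3(BJ)/def2-TZVP in eight of ten or more of these steps: allow for as much on a next step of the class. For this step too the sum came within the allowance: 11.9 kcal/mol, 0.7 kcal/mol from its barrier at B3LYP-D3(BJ)/def2-TZVP.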